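`C1CCC([C@@H:4]([CH:6]=[CH2:9])[S:2][C:1]#[N:3])C1>>C1CCC(/[CH:4]=[CH:6]/[CH2:9][N:3]=[C:1]=[S:2])C1`

`Clc1ccccc1[C@H:4]([CH:6]=[CH2:9])[S:2][C:1]#[N:3]>>Clc1ccccc1/[CH:4]=[CH:6]/[CH2:9][N:3]=[C:1]=[S:2]`

The pair shown is made of two reactions of a single class: from left to right as drawn, a [3,3]-sigmatropic rearrangement of an allylic cyanate or thiocyanate to an isocyanate or isothiocyanate each time.

Same in both, the cyclopentyl member and the 2-chlorophenyl member: a three-carbon allyl chain C4, C6, C9, and a three-atom unit S2, C1, N3. Left-hand side of each: an allylic thiocyanate. C4 carries the unit through sulfur, and C6 and C9 form a vinyl group on C4, with C9 as the methylene end. Right-hand side of each: an allylic isothiocyanate. The unit now hangs on C9 through nitrogen, and the alkene is drawn trans.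

Bond changes, for both members. N3-C9 forms, a new bond at the methylene end. S2-C4 breaks. C1-S2 rises to a double bond. C4-C6 rises to a double bond. C6-C9 drops to a single bond. N3-C1 is triple on the left and double on the right.

The one changed group: a saturated five-membered carbon ring in the cyclopentyl member, a benzene ring with chlorine on the carbon next to the point of attachment in the 2-chlorophenyl member. On both sides it sits on C4, itself an atom whose bonds change: on the left, C4 holds S2; on the right, C4 is one end of the alkene.

What is compared throughout is the electronic reaction energy in the gas phase; for both members the reaction energy is taken between the reactant and the product, each at its lowest located minimum, right-hand side less left-hand side; lower means more negative or less positive, and a lower member is named only where the two differ by more than 1.0 kcal/mol; the structures of reactants and products were optimised once, at B3LYP-D3(BJ)/def2-SVP, and both levels use them.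

For the reaction energy at M06-2X/def2-TZVP the calculation returns -6.6 kcal/mol for the cyclopentyl member and -9.6 kcal/mol for the 2-chlorophenyl member; the difference comes to 3.0 kcal/mol, and the lower value belongs to the 2-chlorophenyl member.

At ωB97M-V/def2-TZVP the cyclopentyl member shows a reaction energy of -4.4 kcal/mol, the 2-chlorophenyl member one of -6.8 kcal/mol: the 2-chlorophenyl member is lower in reaction energy by 2.4 kcal/mol.

Subtracting the cyclopentyl member's reaction energy from the 2-chlorophenyl member's gives the energy of a formal exchange: the 2-chlorophenyl member's reaction forwards, the cyclopentyl member's backwards.

The cyclopentyl member's reaction energy shifts by +2.2 kcal/mol between M06-2X/def2-TZVP and ωB97M-V/def2-TZVP; the 2-chlorophenyl member's shifts by +2.8 kcal/mol; the difference between the two changes by 0.6 kcal/mol, from -3.0 kcal/mol to -2.4 kcal/mol.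

In this class, where 206 pairs of 148 reactions are counted, the median shift of a reaction energy is 1.7 kcal/mol in size, the median change of a difference 0.4 kcal/mol; eight in ten differences change by 0.7 kcal/mol or less; for the 148 pairs that can be ranked at M06-2X/def2-TZVP, the ranking at ωB97M-V/def2-TZVP is the same in 142, reversed in none and too close to call in 6; this pair is part of that count.

On a further pair from this class, the difference at M06-2X/def2-TZVP serves as the estimate at ωB97M-V/def2-TZVP, to within 0.7 kcal/mol eight times out of ten; in 142 of the 148 ranked pairs the lower member stays the same; the 0.4 kcal/mol of a difference compares with 1.7 kcal/mol for a reaction energy on its own: at least double; what is measured is the change of level, not the error of either level.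

For this pair the rule is off by 0.6 kcal/mol, a miss within the 0.7 kcal/mol that covers eight pairs in ten; at M06-2X/def2-TZVP as at ωB97M-V/def2-TZVP, the lower reaction energy belongs to the 2-chlorophenyl member.

How often such an estimate holds was counted on some computed cases of the class; for further cases it may hold less often.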